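`CO[C:7]1=[CH:5][C:8](=O)[C@@H:9]1C>>CO/[C:7]([CH:5]=[C:8]=O)=[CH:9]/C`

`C[C@H:9]1[C:8](=O)[CH:5]=[C:7]1c1ccccc1Cl>>C/[CH:9]=[C:7](/c1ccccc1Cl)[CH:5]=[C:8]=O`

The two reactions drawn here belong to one class: read from left to right, each is an electrocyclic ring opening of a cyclobutenone to a vinylketene.

One change separates the two structures: the methoxy member has a methoxy group on C7, bonded through its oxygen, and the 2-chlorophenyl member has a 2-chlorophenyl group on that same atom, bonded through the ring carbon next to the one bearing chlorine. The rest of the drawing is shared. Each reactant has a ring of four carbons: C5, C7, C8 and C9. C8 is the carbonyl carbon, C5 carries one hydrogen and is double-bonded to C7, and C9 carries a methyl group and a hydrogen and is the stereocentre. In both members C8-C9 breaks and the ring opens; no new bond forms between atoms that were apart. C5-C7 drops to a single bond. C8-C5 rises to a double bond, and C7-C9 rises to a double bond. The changed group sits next to the breaking bond: C7 is bonded to C9, one end of C8-C9, and is itself no end of it. C7 is an end of both C5-C7 and C7-C9. Each product is an open chain: a ketene unit, with oxygen on C8 and C8 double-bonded to C5, joined through C5 to C7, which keeps its group and is double-bonded to C9, the carbon with the methyl.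

A gap is called only where it is larger than 1.0 kcal/mol; the kind of energy and the level stay the same throughout: electronic energy, at B3LYP-D3(BJ)/def2-SVP; the zero of both barriers is the reactant at its lowest located minimum; the energies in both media rest on the geometries optimised in the gas phase.

The methoxy member's barrier stands at 27.3 kcal/mol and the 2-chlorophenyl member's at 29.5 kcal/mol in the gas phase; between the two lies a gap of 2.2 kcal/mol, the methoxy member being the lower.

In a conductor-like polarizable continuum model of acetonitrile the barrier is 29.7 kcal/mol for the methoxy member and 31.5 kcal/mol for the 2-chlorophenyl member; the methoxy member's is the lower by 1.8 kcal/mol.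

The methoxy member's barrier moves by +2.4 kcal/mol from the gas phase to the conductor-like model of acetonitrile, the 2-chlorophenyl member's by +2.0 kcal/mol; with its sign, as the 2-chlorophenyl member's barrier less the methoxy member's, the gap reads +2.2 kcal/mol and then +1.8 kcal/mol: a move of 0.4 kcal/mol.

With 350 pairs of 307 reactions of this class counted, by size, the median move is 1.4 kcal/mol for a barrier and 0.4 kcal/mol for a gap, and eight gaps of ten move by 0.7 kcal/mol or less; where the gap is called in the gas phase, in 237 pairs, the order holds in the conductor-like model of acetonitrile in 213, turns in none and is too close to call in 24; this pair is among those counted.

Should a further pair of this class come up, carry the gap over from the gas phase to the conductor-like model of acetonitrile unchanged and allow 0.7 kcal/mol, which covers eight cases of ten; the barriers themselves move at least twice as far: 1.4 kcal/mol in the median against 0.4 kcal/mol; how true the continuum model is lies outside these numbers.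

With 0.4 kcal/mol, the move of this pair's gap lies within the 0.7 kcal/mol that eight of ten keep; and the order stands: the lower barrier is the methoxy member's in the gas phase and in the conductor-like model of acetonitrile.

How often such an estimate holds was counted on some computed cases of the class; for further cases it may hold less often.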